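`CC[C:7](C)=[N+:4]=[N-:1].C1COC([C:2]#[CH:9])O1`

Two bonds have to be made on our board, C7-C9 and N1-C2, in the step `CC[C:7](C)=[N+:4]=[N-:1].C1COC([C:2]#[CH:9])O1>>CC[C@@:7]1(C)[N:4]=[N:1][C:2](C2OCCO2)=[CH:9]1`. None has to break outright. C7 is the diazo carbon: it carries a methyl and an ethyl group and is bonded to N4, and N1 is the terminal nitrogen. C2 and C9 are the two alkyne carbons. C2 bears the ring with the two oxygens, and C9 bears a hydrogen. On the product side, C7-N4 drops to a single bond and C9-C2 drops to a double bond. The drawn product holds a new five-membered ring of C7, N4, N1, C2 and C9.

As drawn, from left to right, this step is a 1,3-dipolar cycloaddition of a diazo compound to an alkyne.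

At the saddle point the reacting atoms form a ring of five atoms. That saddle point and the minima on both sides are optimised at B3LYP-D3(BJ)/def2-SVP, and each other level we use is a single point on those geometries. How high is the barrier at the geometry's own level? And how far does the number differ at the other two levels? For all that comes, what follows is electronic energy at B3LYP-D3(BJ)/def2-SVP in the gas phase, with each barrier counted from the complex of the two partners, wherever nothing else is named.

We start with the level whose name differs from the geometry's own in the basis set alone. Going from B3LYP-D3(BJ)/def2-SVP to B3LYP-D3(BJ)/def2-TZVP//B3LYP-D3(BJ)/def2-SVP, in electronic energy in the gas phase, moves the barrier, counted from the complex of the two partners, by 0.0 kcal/mol: the two values count as about the same. Then we turn to the level whose name differs in both of its parts. Going from B3LYP-D3(BJ)/def2-SVP to M06-2X/6-31G(d)//B3LYP-D3(BJ)/def2-SVP, in electronic energy in the gas phase, moves the barrier, counted from the complex of the two partners, by 0.4 kcal/mol: the two values count as about the same.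

With both shifts on the board, we write down the barriers themselves, in that same order of levels. The barrier in electronic energy above the complex of the two partners in the gas phase, always with the saddle point and the minima on both sides as optimised at B3LYP-D3(BJ)/def2-SVP, comes to 14.3 kcal/mol at B3LYP-D3(BJ)/def2-SVP, 14.3 kcal/mol at B3LYP-D3(BJ)/def2-TZVP and 14.7 kcal/mol at M06-2X/6-31G(d).

Now we look at the two ends of the path, the complex and the product ring. At the geometry's own level we write down a reaction energy of -52.0 kcal/mol at B3LYP-D3(BJ)/def2-SVP in the gas phase, in electronic energy, between the minima at the two ends of the path. Beside it we place a reaction energy of -48.7 kcal/mol at B3LYP-D3(BJ)/def2-TZVP//B3LYP-D3(BJ)/def2-SVP in the gas phase, in electronic energy, between the minima at the two ends of the path. The third entry in the column is a reaction energy of -58.7 kcal/mol at M06-2X/6-31G(d)//B3LYP-D3(BJ)/def2-SVP in the gas phase, in electronic energy, between the minima at the two ends of the path. Outside that comparison, ωB97M-V/def2-TZVP, which benchmarks usually find more accurate, gives this step a reaction energy of -57.5 kcal/mol on the same geometries.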